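I start with what is drawn. The diazo partner is `COC(=O)[CH:2]=[N+:9]=[N-:4]`. C2 carries a hydrogen and the ester group, and it is joined to N9, which is joined to the terminal N4. The other partner is `CN(C)[CH:3]=[CH2:6]`. C3 bears the dimethylamino group, and C6 is a plain methylene end.

Now the bonds. C2-C6 forms. N4-C3 forms. That gives `COC(=O)[C@H:2]1[N:9]=[N:4][C@@H:3](N(C)C)[CH2:6]1`, with the ester group on C2 and the dimethylamino group on C3. At the saddle point the reacting atoms make a ring of five, with the ester carbonyl group s-cis to the reacting C2-N9 double bond.

What would one guess from the structures alone? The forecaster reasoned that C6 is the electron-rich end of the alkene and would attack C2, but it was probably mistaken to treat C2 as the electrophilic end, which in a diazo ester is usually the terminal nitrogen. It thought that the ester group pulls density away from C2. From this the forecaster judged the two partners, probably wrongly for this orientation, to be a matched pair in polarity, so it expected an easier climb than for an unactivated alkene. It assumed that some distortion of both partners would still have to be paid for. On the energy of reaction, the forecaster argued that two pi bonds would be traded for two sigma bonds. It pictured the diazo compound as high in energy and expected a strong release. The forecaster thought that the five-membered ring and the lost conjugation of the amine lone pair would temper this release.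

I need a convention before any energy: what follows is electronic energy at ωB97M-V/def2-TZVP on geometries from B3LYP-D3(BJ)/def2-SVP in the gas phase wherever nothing else is named, with each barrier counted from the separated molecules.

For the climb I then have a 22.8 kcal/mol barrier in electronic energy above the separated molecules at ωB97M-V/def2-TZVP//B3LYP-D3(BJ)/def2-SVP in the gas phase. On that height: the blind forecast of 12.0 kcal/mol for the barrier in electronic energy above the separated molecules at ωB97M-V/def2-TZVP//B3LYP-D3(BJ)/def2-SVP in the gas phase was 10.8 kcal/mol too low. Across the step the calculation finds a reaction energy of -29.7 kcal/mol in electronic energy between the separate, relaxed molecules of the two sides at ωB97M-V/def2-TZVP//B3LYP-D3(BJ)/def2-SVP in the gas phase. The blind forecast of -36.0 kcal/mol for the reaction energy in electronic energy between the separate, relaxed molecules of the two sides at ωB97M-V/def2-TZVP//B3LYP-D3(BJ)/def2-SVP in the gas phase was 6.3 kcal/mol too low.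

Next question: from where do I count? The two partners can form a complex, and from that zero the same saddle point shows a 28.3 kcal/mol barrier in electronic energy above the complex of the two partners at ωB97M-V/def2-TZVP//B3LYP-D3(BJ)/def2-SVP in the gas phase.

Next I change the level and keep the geometries. Side by side, keeping the structures of the saddle point and of the minima on both sides as B3LYP-D3(BJ)/def2-SVP gave them, the barrier in electronic energy above the separated molecules in the gas phase is 16.2 kcal/mol at B3LYP-D3(BJ)/def2-SVP, 22.1 kcal/mol at B3LYP/6-31G(d), 13.8 kcal/mol at B3LYP-D3(BJ)/6-31G(d), 20.3 kcal/mol at ωB97X-D/def2-SVP and 22.8 kcal/mol at ωB97M-V/def2-TZVP.

The medium comes at the end of my list. For one model of acetonitrile, going from the gas phase to a conductor-like polarizable continuum model of acetonitrile at B3LYP-D3(BJ)/def2-SVP, in electronic energy, raises the barrier, counted from the separated molecules, by 1.2 kcal/mol. For the other model of that solvent, going from the gas phase to the SMD (solvation model based on density) continuum model of acetonitrile at B3LYP-D3(BJ)/def2-SVP, in electronic energy, moves the barrier, counted from the separated molecules, by 0.4 kcal/mol, which counts as about the same. Turning to toluene, going from the gas phase to the SMD (solvation model based on density) continuum model of toluene at B3LYP-D3(BJ)/def2-SVP, in electronic energy, moves the barrier, counted from the separated molecules, by 0.4 kcal/mol, which counts as about the same.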